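What happens along the path when the carbene `[Cl:7][C:5][Cl:8]` meets the alkyne `[CH:3]#[C:6]C(C)C`, and how high is the barrier?

Start with the drawn structures. C5, the carbene carbon, carries two chlorine atoms, Cl7 and Cl8, and no other group. In the alkyne, C3 is the terminal carbon and carries one hydrogen atom. C6, its neighbour across the triple bond, carries the isopropyl group. The drawn product `CC(C)[C:6]1=[CH:3][C:5]1([Cl:7])[Cl:8]` holds a three-membered ring. The chlorine atoms stay on C5 in that product, and the isopropyl group stays on C6. Two bonds form, C5-C3 and C5-C6, and C3-C6 drops to a double bond. As drawn, from left to right, this step is an addition of a singlet carbene to an alkyne (a cyclopropene forms).

From these structures the forecaster reasoned that C5 would act as an electrophile toward the pi bond of the alkyne. The forecaster pictured electron density passing from that pi bond into the empty p orbital of C5. The forecaster reasoned that both new bonds would be made in one elementary event through a single transition state. No intermediate and no second stage were expected behind that transition state. The two bonds were expected to form unevenly all the same. The forecaster thought the isopropyl group on C6 would accommodate the positive charge developing in the alkyne. C5 should then bond to C3 earlier. The forecaster judged C3 easier to reach with only a hydrogen on it. C5-C6 was expected to close later.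

For the height, the forecaster argued that lone-pair donation from the chlorine atoms should stabilise the carbene and raise the barrier. The forecaster judged the alkyne a less reactive partner than an alkene because of its stiffer pi bond. The climb was expected to start from a weakly bound complex of the two partners. A strongly exothermic reaction should have an early transition state with both new bonds still long.

Now to the path itself, from the reactant end toward the product end. What follows is electronic energy at B3LYP-D3(BJ)/def2-SVP in the gas phase wherever nothing else is named, with each barrier counted from the complex of the two partners. The bond orders are of Wiberg's kind, in the IAO basis and the charges are IAO charges.

Two contacts are worth watching on this path: the one between C5 and C3 and the one between C5 and C6. Look at where these atoms stand in the opening part of the climb. 3% into the stretch of the path in which the bonds change, the electronic energy at B3LYP-D3(BJ)/def2-SVP in the gas phase stands at 1.1 kcal/mol above the complex of the two partners; C5-C3 is 2.85 Å long (bond order 0.09), C5-C6 is 2.65 Å long (0.07).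

The next thing to look for is the top of the climb. Where does it lie? The transition state comes at 32% of the stretch of the path in which the bonds change. The blind forecast that the transition state would be early holds: judged by how far the bond changes have come, the transition state is early.

How high is that top? The calculation gives a barrier in electronic energy above the complex of the two partners at B3LYP-D3(BJ)/def2-SVP in the gas phase that comes to 2.9 kcal/mol. Beside it stands a barrier in electronic energy above the complex of the two partners at ωB97M-V/def2-TZVP//B3LYP-D3(BJ)/def2-SVP in the gas phase that comes to 5.9 kcal/mol. The blind forecast of 8.0 kcal/mol for the barrier in electronic energy above the complex of the two partners at B3LYP-D3(BJ)/def2-SVP in the gas phase was 5.1 kcal/mol too high.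

Do C5-C3 and C5-C6 change together, or one after the other? At the saddle point, C5-C6 and C5-C3 are about equally far along at the transition state. Over the whole stretch, each bond has its own midpoint: C5-C6 is half changed at 46% of the stretch of the path in which the bonds change, and C5-C3 is half changed at 51% of that stretch. As for the sequence, the blind forecast that C5-C3 would change before C5-C6 along the path has the numbers leaning against it: past the saddle point they put C5-C6 ahead, though not by enough on every measure for a firm call. Then there is the shape of the path: the forecast that the path would run in one stage holds: along the path the bonds change in one stage.

Past the top, the same atoms are the ones to look at again. What do the two contacts look like on the far side? 74% into the stretch of the path in which the bonds change, the electronic energy at B3LYP-D3(BJ)/def2-SVP in the gas phase stands at 20.6 kcal/mol below the complex of the two partners; C5-C3 is 2.07 Å long (bond order 0.76), C5-C6 is 1.51 Å long (0.96). At 74% of that stretch the path is not yet at its end: the energy there lies 47.7 kcal/mol above the minimum at the product end of the path. The step comes with a -68.3 kcal/mol reaction energy in electronic energy between the minima at the two ends of the path at B3LYP-D3(BJ)/def2-SVP in the gas phase.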